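`[H]/N=C\[C:3](=O)[O:6][CH2:7][CH2:8]O`

Look at the ring in which everything changes: four atoms, C3, O6, C7 and C8. In the reactant `[H]/N=C\[C:3](=O)[O:6][CH2:7][CH2:8]O` three of its sides are bonds already. C3 is the ester carbonyl carbon, and O6 is the ester oxygen bonded to it. O6 carries the methylene C7, and C7 is bonded to the methylene C8, which bears the hydroxyl group. The fourth side, between C8 and C3, is open.

Now set the products beside it: `[O:6]=[CH2:7]` and `[H]/N=C\[C:3](=O)[CH2:8]O`. What has to happen between the two drawings? C8-C3 forms. C7-C8 breaks, and C3-O6 breaks. O6 and C7 stay bonded to each other, and C7-O6 rises to a double bond in the small product. The imine group and the carbonyl oxygen on C3 are the same on both sides, and so is the hydroxyl group on C8.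

What does the four-membered ring look like at the saddle point? The calculation gives 2.04 Å for C8-C3 and 2.23 Å for C7-C8 and 1.74 Å for C3-O6 at the transition state. You can compare the two carbon-carbon contacts directly: C7-C8 at the transition state, 2.23 Å, is longer than C8-C3, 2.04 Å.

Distances alone do not tell you how far each bond has come, so you need bond orders, and a word on what they mean: charges are IAO charges and bond orders are Wiberg bond orders in the IAO basis, at B3LYP-D3(BJ)/def2-SVP on the data set's geometries. How far has the new bond come? In the calculation, C8-C3 stands at 44% of its change in bond order at the transition state. And the two bonds that break? Here C7-C8 stands at 69% of its change in bond order, and C3-O6 stands at 59% of its change in bond order. For the two carbon-carbon bonds the calculation finds that at the transition state, C7-C8 is further along than C8-C3. What about the bond that stays? The calculation shows C7-O6 with a bond order of 1.31 at the transition state.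

Does the saddle point look like the reactant or like the products? By the calculation, the three forming and breaking bonds have made 57% of their change in bond order on average at the transition state, and the transition state is central.

Is charge building up in the ring? The calculation puts a charge of -0.42 e on O6 at the transition state and a charge of 0.39 e on C3.

Now you can ask about energies, and the convention comes with them: barriers are counted from the reactant as the data set optimised it on its own; unless something else is named they are given in electronic energy, in the gas phase, at B3LYP-D3/TZVP. The energies are the RGD1 data set's own, at B3LYP-D3/TZVP; the set assigned the saddle point to this reaction with a trained classifier and reports no path followed from it at a DFT level; bond orders and charges are ours, at B3LYP-D3(BJ)/def2-SVP on the data set's geometries. How high is the climb into this four-membered ring? The calculation gives a barrier of 91.4 kcal/mol in electronic energy at B3LYP-D3/TZVP in the gas phase (above the reactant as the data set optimised it on its own). How do the two sides compare? It gives a reaction energy of 32.2 kcal/mol in electronic energy at B3LYP-D3/TZVP in the gas phase (between the molecules of the two sides, each as the data set optimised it on its own). And for the way back, with the two products joining again, it gives a reverse barrier of 59.1 kcal/mol in electronic energy at B3LYP-D3/TZVP in the gas phase (above the separate products, each as the data set optimised it on its own).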